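`[N-:5]=[N+:9]=[O:7].C[C:8](C)=[CH:3]C1CCCC1>>C[C:8]1(C)[N:5]=[N:9][O:7][C@@H:3]1C1CCCC1`

`[N-:5]=[N+:9]=[O:7].COC(OC)[CH:3]=[C:8](C)C>>COC(OC)[C@H:3]1[O:7][N:9]=[N:5][C:8]1(C)C`

The two reactions shown share their class: either one, taken from left to right as drawn, is a 1,3-dipolar cycloaddition of nitrous oxide to an alkene.

Same in the cyclopentyl member and the dimethoxymethyl member: the left-hand side has two separate molecules, nitrous oxide with its chain N5, N9, O7, and an alkene with a double bond between C3 and C8, where C8 carries two methyl groups. The right-hand side has one molecule, built on a ring of five atoms: C3, O7, N9, N5, C8.

New on the right-hand side: two bonds form, O7-C3 and N5-C8. No pair of atoms bonded on the left-hand side comes apart. O7-N9 drops to a single bond, and C3-C8 drops to a single bond. The formal charges on N5 and N9 are gone on the right-hand side.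

The one changed group sits on C3, itself an atom whose bonds change. In the cyclopentyl member, C3 carries a cyclopentyl ring, attached through one ring carbon. In the dimethoxymethyl member, C3 carries a carbon with two methoxy groups and one hydrogen. On the left-hand side the group stands on the alkene carbon C3. On the right-hand side it stands on the ring carbon C3, bonded to O7 and C8. None of the group's own bonds changes.

Right-hand side less left-hand side, taken between the separate, relaxed molecules of the two sides: that is either member's reaction energy; the reaction energies compared come from the single level B3LYP-D3(BJ)/def2-SVP, for the gas phase; two reaction energies within 1.0 kcal/mol of each other are too close to call; otherwise the more negative one is named as the lower; the same structures, optimised at B3LYP-D3(BJ)/def2-SVP, are used for both kinds of energy, and the harmonic frequencies come from that level; in the free energies the temperature is 298.15 K and each molecule is an ideal gas at 1 atm; where two molecules become one, the free motion of two is traded for vibration in one, and the entropy so lost puts the reaction energy in free energy above the electronic one.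

In electronic energy, -10.0 kcal/mol is computed as the reaction energy of the cyclopentyl member, -10.9 kcal/mol as that of the dimethoxymethyl member; the two differ by 0.9 kcal/mol: too close to call.

The cyclopentyl member has a reaction energy of 7.2 kcal/mol in free energy, the dimethoxymethyl member one of 4.8 kcal/mol; the dimethoxymethyl member's reaction energy is the lower of the two, by 2.4 kcal/mol.

Run the dimethoxymethyl member's reaction forwards and the cyclopentyl member's backwards, on paper: the energy of that exchange is the dimethoxymethyl member's reaction energy less the cyclopentyl member's.

The cyclopentyl member's reaction energy shifts by +17.2 kcal/mol between electronic energy and free energy; the dimethoxymethyl member's shifts by +15.7 kcal/mol; that takes the difference from -0.9 kcal/mol to -2.4 kcal/mol: a change of 1.5 kcal/mol.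

From 211 reactions of this class 242 pairs were formed and counted: signs aside, the median is 14.5 kcal/mol for a reaction energy's shift and 0.4 kcal/mol for a difference's change, and 0.9 kcal/mol bounds the change in eight pairs out of ten; for the 177 pairs that can be ranked in electronic energy, the ranking in free energy is the same in 162, reversed in none and too close to call in 15; this pair was itself counted for the class.

Given a further pair from this class, no correction is applied: the difference in electronic energy is taken over in free energy, and eight times out of ten that misses by 0.9 kcal/mol or less; of the 177 ranked pairs the ranking survives in 162; a difference changes by 0.4 kcal/mol in the median, a reaction energy on its own shifts by 14.5 kcal/mol: at least twice as much; the accuracy of the harmonic treatment is not what these counts test.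

The rule, applied to this pair, misses by 1.5 kcal/mol, outside the 0.9 kcal/mol allowed; the call is too close in electronic energy; in free energy the lower reaction energy belongs to the dimethoxymethyl member.

How often such an estimate holds was counted on some computed cases of the class; for further cases it may hold less often.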